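`C=[C:6](/[C:8](N)=[CH:4]\C)[CH:2](O)[NH2:9]`

A: Start with the groups as drawn. C2 carries a hydroxyl group and the nitrogen N9, which holds H9. C6, next to C2, carries a methylene end, and C8, joined to C6, carries an amino group. C4, double-bonded to C8, carries a methyl group. The step as drawn is `C=[C:6](/[C:8](N)=[CH:4]\C)[CH:2](O)[NH2:9]>>[H]/[N:9]=[CH:2]\O.C=[C:6]=[C:8](N)[CH2:4]C`.

B: So one molecule becomes two. Which bonds change?

A: The N9-H9 bond breaks and C4-H9 forms, so H9 passes from nitrogen to carbon. C2-C6 breaks. C2-N9 rises to a double bond, C8-C6 rises to a double bond, and C8-C4 drops to a single bond. At the saddle point the reacting atoms form a ring of six atoms.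

B: Where was that saddle point found?

A: The saddle point and the minima on both sides were optimised at B3LYP-D3(BJ)/def2-SVP. Every other level is a single point on those structures.

B: Then the questions are plain. How high is the barrier at the level of the optimisation, and what do M06-2X/def2-TZVP and ωB97M-V/def2-TZVP give for it?

A: What follows is electronic energy at B3LYP-D3(BJ)/def2-SVP in the gas phase wherever nothing else is named, with each barrier counted from the minimum at the reactant end of the path. On that footing the step has a barrier of 51.2 kcal/mol in electronic energy above the minimum at the reactant end of the path at B3LYP-D3(BJ)/def2-SVP in the gas phase.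

B: And the single point with M06-2X/def2-TZVP?

A: There the calculation finds a barrier of 56.9 kcal/mol in electronic energy above the minimum at the reactant end of the path at M06-2X/def2-TZVP//B3LYP-D3(BJ)/def2-SVP in the gas phase.

B: The other single point?

A: It gives a barrier of 56.6 kcal/mol in electronic energy above the minimum at the reactant end of the path at ωB97M-V/def2-TZVP//B3LYP-D3(BJ)/def2-SVP in the gas phase.

B: Now the two ends of the path. What lies between them?

A: The step carries a reaction energy in electronic energy between the minima at the two ends of the path at B3LYP-D3(BJ)/def2-SVP in the gas phase that comes to 21.5 kcal/mol. Next comes a reaction energy in electronic energy between the minima at the two ends of the path at M06-2X/def2-TZVP//B3LYP-D3(BJ)/def2-SVP in the gas phase that comes to 22.8 kcal/mol. Then there is a reaction energy in electronic energy between the minima at the two ends of the path at ωB97M-V/def2-TZVP//B3LYP-D3(BJ)/def2-SVP in the gas phase that comes to 23.1 kcal/mol.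

B: Back to the barrier. How far does each single point lie from the level of the optimisation?

A: Set against B3LYP-D3(BJ)/def2-SVP, M06-2X/def2-TZVP//B3LYP-D3(BJ)/def2-SVP raises the barrier, counted from the minimum at the reactant end of the path, by 5.7 kcal/mol, both in electronic energy in the gas phase.

B: And the other level?

A: Set against B3LYP-D3(BJ)/def2-SVP, ωB97M-V/def2-TZVP//B3LYP-D3(BJ)/def2-SVP raises the barrier, counted from the minimum at the reactant end of the path, by 5.4 kcal/mol, both in electronic energy in the gas phase.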